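Question: for the rearrangement `c1coc([C@H:9]([O:2][CH:3]=[CH2:6])[CH:8]=[CH2:5])n1>>c1coc(/[CH:9]=[CH:8]/[CH2:5][CH2:6][CH:3]=[O:2])n1`, how high is the barrier, how long are the two changing sigma bonds at the saddle point, and where along the path does the transition state lie?

On seeing the structures, the forecaster thought of a sigmatropic shift within an allyl vinyl ether. The drawing itself gives the framework. O2 links the vinyl unit C3, C6 to the allyl unit C9, C8, C5, and C9 carries the oxazolyl ring. C6-C5 forms and O2-C9 breaks. C3-O2 rises to a double bond and C9-C8 rises to a double bond. C6-C3 drops to a single bond and C8-C5 drops to a single bond. The reacting atoms form a ring of six atoms at the transition state, in a chair.

The forecaster reasoned that the oxazolyl ring on C9 could conjugate with the developing C9-C8 double bond and with whatever cationic or radical character builds at C9 as the bond to oxygen loosens. It reasoned that cleavage should therefore run in front of bond formation, and that the breaking bond should be stretched at the saddle point. The forecaster argued that part of the stabilisation of the conjugated product alkene would be felt at the saddle point, so that the barrier should lie somewhat under that of an unsubstituted parent ether. Both termini, C6 and C5, bear only hydrogens, and the forecaster expected the forming bond to sit at the distance usual for this rearrangement, longer than the breaking one. As for position on the path, the forecaster pictured a central transition state.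

Now the calculation, geometry first. The product has a C6-C5 distance of 1.54 Å at the product end of the path, and the optimised saddle point has a C6-C5 distance of 2.54 Å at the transition state. The forecast of 2.25 Å for C6-C5 is 0.29 Å shorter than the calculated value. The other sigma bond starts from an O2-C9 distance of 1.43 Å at the reactant end of the path and reaches an O2-C9 distance of 1.95 Å at the transition state. For this carbon-oxygen bond, the forecast of 2.00 Å for O2-C9 is 0.05 Å longer than the calculated value and counts as a hit.

The next matter is the height of the saddle point. The convention comes first: unless something else is named, an energy here is an electronic energy at M06-2X/def2-TZVP on geometries from B3LYP-D3(BJ)/def2-SVP in the gas phase, and a barrier is counted from the reactant at its lowest located minimum. Computed on those terms, the rearrangement faces a 30.4 kcal/mol barrier in electronic energy above the reactant at its lowest located minimum at M06-2X/def2-TZVP//B3LYP-D3(BJ)/def2-SVP in the gas phase. On the height: the blind forecast of 26.0 kcal/mol for the barrier in electronic energy above the reactant at its lowest located minimum at M06-2X/def2-TZVP//B3LYP-D3(BJ)/def2-SVP in the gas phase lies 4.4 kcal/mol under the calculated value.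

What remains is how far the bonds have come. A word on definitions: by bond order is meant the Wiberg bond order in the IAO basis, by charge the IAO charge, at B3LYP-D3(BJ)/def2-SVP. In the breaking bond, O2-C9 has made 55% of its change in bond order at the transition state. In the forming bond, C6-C5 has made 23% of its change in bond order. The mean follows: on average the two forming and breaking bonds stand at 39% of their change in bond order. As to the place of the saddle point on the path, the blind forecast that the transition state would be central does not hold: the transition state is early.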